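What barrier and what reaction energy does the step `COC(=O)c1ccc([C@@H:1]2[CH:2]=[CH:5][S:7]2)cc1>>COC(=O)c1ccc(/[CH:1]=[CH:2]/[CH:5]=[S:7])cc1` show at each of several levels of theory, all on one set of geometries?

The one bond that has to break is S7-C1, and this opens the ring of four atoms, C1, C2, C5 and S7. No pair of atoms that stands unbonded in the reactant ends up bonded in the product. In the drawn product C5-C2 drops to a single bond, while C2-C1 rises to a double bond and S7-C5 rises to a double bond. The ring bearing the ester group stands on C1 and is drawn alike on both sides. As drawn, from left to right, this step is a four-electron ring opening of a 2H-thiete.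

The saddle point and the minima on both sides were optimised at B3LYP-D3(BJ)/def2-SVP in the gas phase, and every other level here is a single point on those geometries. How high is the barrier at that level, what reaction energy goes with it, and how far do the numbers differ at the other levels?

The level is B3LYP-D3(BJ)/def2-SVP in the gas phase, the energies are given in electronic energy and a barrier is counted from the reactant at its lowest located minimum, unless something else is named. For the opening of the ring the calculation arrives at a 15.2 kcal/mol barrier in electronic energy above the reactant at its lowest located minimum at B3LYP-D3(BJ)/def2-SVP in the gas phase. The step comes with a -14.3 kcal/mol reaction energy in electronic energy between the reactant and the product, each at its lowest located minimum at B3LYP-D3(BJ)/def2-SVP in the gas phase.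

The basis set is what differs at the next two levels, taken one after the other. The first of these single points yields a 14.3 kcal/mol barrier in electronic energy above the reactant at its lowest located minimum at B3LYP-D3(BJ)/6-31G(d)//B3LYP-D3(BJ)/def2-SVP in the gas phase. Beside it stands a -15.3 kcal/mol reaction energy in electronic energy between the reactant and the product, each at its lowest located minimum at B3LYP-D3(BJ)/6-31G(d)//B3LYP-D3(BJ)/def2-SVP in the gas phase. From B3LYP-D3(BJ)/def2-SVP to B3LYP-D3(BJ)/6-31G(d)//B3LYP-D3(BJ)/def2-SVP the barrier, counted from the reactant at its lowest located minimum, moves by 0.9 kcal/mol: the two values count as about the same; both barriers are in electronic energy in the gas phase.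

The second single point has a 15.0 kcal/mol barrier in electronic energy above the reactant at its lowest located minimum at B3LYP-D3(BJ)/def2-TZVP//B3LYP-D3(BJ)/def2-SVP in the gas phase. The step there comes with a -14.1 kcal/mol reaction energy in electronic energy between the reactant and the product, each at its lowest located minimum at B3LYP-D3(BJ)/def2-TZVP//B3LYP-D3(BJ)/def2-SVP in the gas phase. From B3LYP-D3(BJ)/def2-SVP to B3LYP-D3(BJ)/def2-TZVP//B3LYP-D3(BJ)/def2-SVP the barrier, counted from the reactant at its lowest located minimum, moves by 0.2 kcal/mol: the two values count as about the same; both barriers are in electronic energy in the gas phase.

Then comes the single point that keeps the basis set of the geometry's own level. Here the ring opening shows a 14.5 kcal/mol barrier in electronic energy above the reactant at its lowest located minimum at B3LYP/def2-SVP//B3LYP-D3(BJ)/def2-SVP in the gas phase. The energy between the two ends is a -16.1 kcal/mol reaction energy in electronic energy between the reactant and the product, each at its lowest located minimum at B3LYP/def2-SVP//B3LYP-D3(BJ)/def2-SVP in the gas phase. From B3LYP-D3(BJ)/def2-SVP to B3LYP/def2-SVP//B3LYP-D3(BJ)/def2-SVP the barrier, counted from the reactant at its lowest located minimum, moves by 0.7 kcal/mol: the two values count as about the same; both barriers are in electronic energy in the gas phase.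

Two further functionals remain, each with the basis set of the second single point. The first of them assigns the saddle point a 22.4 kcal/mol barrier in electronic energy above the reactant at its lowest located minimum at M06-2X/def2-TZVP//B3LYP-D3(BJ)/def2-SVP in the gas phase. The two ends of the step are then separated by a -8.6 kcal/mol reaction energy in electronic energy between the reactant and the product, each at its lowest located minimum at M06-2X/def2-TZVP//B3LYP-D3(BJ)/def2-SVP in the gas phase. From B3LYP-D3(BJ)/def2-SVP to M06-2X/def2-TZVP//B3LYP-D3(BJ)/def2-SVP the barrier, counted from the reactant at its lowest located minimum, rises by 7.2 kcal/mol; both barriers are in electronic energy in the gas phase.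

The last single point assigns the saddle point a 19.7 kcal/mol barrier in electronic energy above the reactant at its lowest located minimum at PBE0-D3(BJ)/def2-TZVP//B3LYP-D3(BJ)/def2-SVP in the gas phase. Its two ends are separated by a -8.1 kcal/mol reaction energy in electronic energy between the reactant and the product, each at its lowest located minimum at PBE0-D3(BJ)/def2-TZVP//B3LYP-D3(BJ)/def2-SVP in the gas phase. From B3LYP-D3(BJ)/def2-SVP to PBE0-D3(BJ)/def2-TZVP//B3LYP-D3(BJ)/def2-SVP the barrier, counted from the reactant at its lowest located minimum, rises by 4.5 kcal/mol; both barriers are in electronic energy in the gas phase.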